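In `C[SiH:8](C)[CH2:9][C:1](c1ccc(OC(F)(F)F)cc1)=[O:7]>>C[SiH:8](C)[O:7][C:1](c1ccc(OC(F)(F)F)cc1)=[CH2:9]`, the bond Si8-O7 has to be made and the bond Si8-C9 has to be broken. As drawn, from left to right, this step is a 1,3-shift of a silyl group from carbon to oxygen. On the left, Si8 carries two methyl groups and a hydrogen and stands on the methylene carbon C9, which is joined to the carbonyl carbon C1; O7 is the carbonyl oxygen. On the right, Si8 stands on O7, and C9 is a methylene end. In the same step C9-C1 rises to a double bond and C1-O7 drops to a single bond. The aryl ring on C1, with its trifluoromethoxy group in the para position, is drawn alike on both sides.

The saddle point of this step and the minima on both sides were optimised at B3LYP-D3(BJ)/def2-SVP, and every other level discussed in this case is a single point on those geometries. Two questions stay open. How high does this saddle point stand above the reactant, and how far does that number differ from level to level? What does the energy of the whole step come to at each of these levels? What follows is electronic energy at B3LYP-D3(BJ)/def2-SVP in the gas phase wherever nothing else is named, with each barrier counted from the reactant at its lowest located minimum.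

A change of basis set alone comes first, and set against B3LYP-D3(BJ)/def2-SVP, B3LYP-D3(BJ)/6-31G(d)//B3LYP-D3(BJ)/def2-SVP moves the barrier, counted from the reactant at its lowest located minimum, by 0.8 kcal/mol, which counts as about the same, both in electronic energy in the gas phase. The next level keeps that basis set, and set against B3LYP-D3(BJ)/def2-SVP, B3LYP/6-31G(d)//B3LYP-D3(BJ)/def2-SVP lowers the barrier, counted from the reactant at its lowest located minimum, by 1.3 kcal/mol, both in electronic energy in the gas phase. A different functional and a different basis set come last, and set against B3LYP-D3(BJ)/def2-SVP, ωB97X-D/6-311+G(d,p)//B3LYP-D3(BJ)/def2-SVP raises the barrier, counted from the reactant at its lowest located minimum, by 2.6 kcal/mol, both in electronic energy in the gas phase.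

Now the barriers themselves, taken in the same sequence of levels, with the geometry's own level at the head. The calculation finds a 32.5 kcal/mol barrier in electronic energy above the reactant at its lowest located minimum at B3LYP-D3(BJ)/def2-SVP in the gas phase. Next comes a 31.7 kcal/mol barrier in electronic energy above the reactant at its lowest located minimum at B3LYP-D3(BJ)/6-31G(d)//B3LYP-D3(BJ)/def2-SVP in the gas phase. After it stands a 31.2 kcal/mol barrier in electronic energy above the reactant at its lowest located minimum at B3LYP/6-31G(d)//B3LYP-D3(BJ)/def2-SVP in the gas phase. The series closes with a 35.1 kcal/mol barrier in electronic energy above the reactant at its lowest located minimum at ωB97X-D/6-311+G(d,p)//B3LYP-D3(BJ)/def2-SVP in the gas phase.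

The second question takes the levels in the same sequence. The computed step has a reaction energy in electronic energy between the separate, relaxed molecules of the two sides at B3LYP-D3(BJ)/def2-SVP in the gas phase that comes to -6.4 kcal/mol. Next comes a reaction energy in electronic energy between the separate, relaxed molecules of the two sides at B3LYP-D3(BJ)/6-31G(d)//B3LYP-D3(BJ)/def2-SVP in the gas phase that comes to -5.0 kcal/mol. After it stands a reaction energy in electronic energy between the separate, relaxed molecules of the two sides at B3LYP/6-31G(d)//B3LYP-D3(BJ)/def2-SVP in the gas phase that comes to -6.2 kcal/mol. The series closes with a reaction energy in electronic energy between the separate, relaxed molecules of the two sides at ωB97X-D/6-311+G(d,p)//B3LYP-D3(BJ)/def2-SVP in the gas phase that comes to -2.7 kcal/mol.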